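`c1ccc(-c2ccccc2[C:1](CC[C@@H]2CCCNC2)=[O:7])cc1.[IrH+:3]<-1<-2<-3<-4<-5([N:2](S(c6ccc(C)cc6)(=O)=O)CC[NH2:6]5)<-[cH]5[cH]4[cH]1[cH]2[cH-]35`

We begin with what stays put across the step: the biphenyl group on C1, the piperidine ring at the end of the methylene chain, the sulfonyl group on N2, and the ethylene bridge joining N2 to N6. Ir3 keeps N2, N6 and its carbon ring on both sides. We put the whole step on the board: `c1ccc(-c2ccccc2[C:1](CC[C@@H]2CCCNC2)=[O:7])cc1.[IrH+:3]<-1<-2<-3<-4<-5([N:2](S(c6ccc(C)cc6)(=O)=O)CC[NH2:6]5)<-[cH]5[cH]4[cH]1[cH]2[cH-]35>>c1ccc(-c2ccccc2[C@@H:1](CC[C@@H]2CCCNC2)[OH:7])cc1.[Ir+:3]<-1<-2<-3<-45(<-[cH]6[cH-]1[cH]2[cH]4[cH]63)[NH:6]CC[N:2]5S(=O)(c1ccc(C)cc1)=O`. What happens here is the reduction of a carbonyl group by an iridium hydride and the amine bound beside it. In the starting complex Ir3 holds cyclopentadienyl and a tosylated ethylenediamine. Structures and energies were computed with the neural network potential OrbMol v2.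

On the starting side, C1 sits between the biphenyl group and the methylene chain, with O7 as its carbonyl oxygen, while H3 sits on Ir3 and H6 on N6. On the finishing side, C1 is a fresh stereocentre in a secondary alcohol, and N6 keeps its other hydrogen. As the drawing has it, C1-H3 and O7-H6 form while Ir3-H3 and N6-H6 break. The whole is neutral, as the charges drawn on the metal and on its ring cancel. At the start and at the end the two molecules lie together as one complex.

The drawing leaves questions open, and we take them in turn. How do the partners sit against each other? The aromatic ring on C1 points away from the ring ligand of Ir3, and the opposite arrangement was not computed.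

How far has H3 travelled by the top, and where is H6 by then? We walk through the lengths in order, starting with the bonds that break and then taking the ones that form. Ir3-H3 is 1.59 Å at the outset and 1.87 Å at the top. At the outset N6-H6 is 1.02 Å, at the top 1.22 Å. At the top C1-H3 is 1.23 Å, at the finish 1.10 Å. At the top the angle Ir3-H3-C1 comes to 152°. At the transition state the hydride lies nearer to carbon than to the metal but still bridges both, and the proton is on the move. The saddle-point length of O7-H6 is left out, as the method fixes it less well. At the finish O7-H6 comes to 0.98 Å.

What happens to the carbonyl on the way, and do N2 and N6 feel the change at the metal? At the top O7-C1 is 1.33 Å; it is 1.22 Å at the outset and 1.42 Å at the finish. Ir3-N6 moves from 2.13 Å through 2.08 Å at the top to 1.97 Å. At the top Ir3-N2 is 2.08 Å; it is 2.13 Å at the outset and 1.98 Å at the finish.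

What does the passage cost, and where does it end? We turn now to the energies. OrbMol v2 approximates ωB97M-V/def2-TZVPD, and a small network taught at this level on like steps corrected its electronic energies. Electronic energies hold no zero-point energy, while a hydrogen moves in this step. Gas-phase electronic energy is meant, measured from the starting minimum. The path passes through a saddle point 23.4 kcal/mol above the start. The start is one located arrangement of the partners, in one conformer, which need not be the lowest. The step ends 4.2 kcal/mol above its start.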